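The bonds to be made and broken are read off the drawn reaction `C/[CH:5]=[CH:4]/[CH:3]=[CH:1]/C#N.N#C[C:8]#[CH:2]>>C[C@@H:5]1[CH:4]=[CH:3][C@H:1](C#N)[C:8](C#N)=[CH:2]1`. The step drawn here, read from left to right, is a Diels-Alder reaction with an alkyne as the dienophile. The molecule on the left, `C/[CH:5]=[CH:4]/[CH:3]=[CH:1]/C#N`, is the diene: an open chain of the four carbons C5, C4, C3 and C1, with the double bonds C5-C4 and C3-C1 joined by the single bond C4-C3, and both double bonds drawn trans. Its two ends carry different groups. C5 bears a methyl group and one hydrogen; C1 bears a cyano group and one hydrogen. The inner atoms C4 and C3 bear one hydrogen each. The partner `[CH:2]#[C:8]C#N` is the dienophile, a terminal alkyne with the triple bond C2-C8: C2 bears a hydrogen, and C8 bears a cyano group. Two new bonds are needed, and each joins an end of the diene to an alkyne carbon. C5-C2 forms between the methyl-bearing carbon and the hydrogen-bearing alkyne carbon; C1-C8 forms between the two cyano-bearing carbons. No bond breaks outright. Four bonds change order instead: C5-C4 drops to a single bond, C3-C1 drops to a single bond, C4-C3 rises to a double bond, and C2-C8 drops to a double bond. At the saddle point the reacting atoms C5, C4, C3, C1, C8 and C2 form a ring of six atoms. The product `C[C@@H:5]1[CH:4]=[CH:3][C@H:1](C#N)[C:8](C#N)=[CH:2]1` holds a new six-membered carbocycle with double bonds at C4-C3 and C2-C8; C5 and C1 are now stereocentres, and the two cyano groups stand on the neighbouring ring atoms C1 and C8. On geometries from B3LYP-D3(BJ)/def2-SVP throughout: electronic energies in the gas phase, with barriers from the separated molecules. At B3LYP-D3(BJ)/def2-SVP this step's barrier is 16.3 kcal/mol, at ωB97M-V/def2-TZVP 23.1 kcal/mol: a move by +6.8 kcal/mol. Of its class 78 steps are computed alike: for them that move has a median of +5.5 kcal/mol, and eight of ten lie between +3.9 kcal/mol and +7.8 kcal/mol: this step lies inside that span. For a next step of this class computed alike: add the class's median to the barrier at B3LYP-D3(BJ)/def2-SVP and allow for 2.3 kcal/mol: in eight of ten or more of these steps the sum lay that near the barrier at ωB97M-V/def2-TZVP. This step's own sum, 21.8 kcal/mol, misses its barrier at ωB97M-V/def2-TZVP by 1.3 kcal/mol: within the allowance; without the median added the miss is 6.8 kcal/mol; this step is one of the 78 steps counted.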